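Between `C[C@@H]1C[C@:9]2(C)[N:6]=[N:5][C@H:4]1[N:3]=[N:2]2` and `COC[C@@H]1C[C@:9]2(C)[N:6]=[N:5][C@H:4]1[N:3]=[N:2]2` one group changes: a methyl group becomes a methoxymethyl group. Both molecules are bicycles with C9 and C4 as bridgeheads, joined by the N2-N3 bridge, the N5-N6 bridge and a two-carbon bridge. The changed group stands on the carbon of that two-carbon bridge that is bonded to C4. This carbon keeps all its bonds in the reaction, and the group therefore sits next to a reacting atom. C9, at the other end, carries a methyl group in both molecules.

The methyl member reacts as `C[C@@H]1C[C@:9]2(C)[N:6]=[N:5][C@H:4]1[N:3]=[N:2]2>>C[C@@H]1C[C:9](C)=[N:6][N:5]=[CH:4]1.[N:3]#[N:2]`. C9-N2 breaks, N3-C4 breaks, and N2 and N3 leave as dinitrogen. C9-N6 rises to a double bond, C4-N5 rises to a double bond, N2-N3 rises to a triple bond, and N5-N6 drops to a single bond. The same bonds change in the methoxymethyl member. Left behind is a six-membered ring.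

Two questions are open. How high is the barrier with each group? And does a group beside C4 alter the way the two breaking bonds share the change?

The barrier comes up now. Unless something else is named, an energy here is an electronic energy at ωB97M-V/def2-TZVP on geometries from B3LYP-D3(BJ)/def2-SVP in the gas phase, and a barrier is counted from the reactant at its lowest located minimum. Going from the methyl member to the methoxymethyl member raises the barrier in electronic energy above the reactant at its lowest located minimum at ωB97M-V/def2-TZVP//B3LYP-D3(BJ)/def2-SVP in the gas phase by 1.2 kcal/mol, from 12.8 kcal/mol to 14.0 kcal/mol.

At the transition state, the atom beside the group is C4. The bond to ask about is N3-C4, then C9-N2 at the other bridgehead. By bond order is meant the Wiberg bond order in the IAO basis, by charge the IAO charge, at B3LYP-D3(BJ)/def2-SVP. Taking these two bonds in the methyl member, C9-N2 and N3-C4 are about equally far along at the transition state of the methyl member. With the methoxymethyl group in place, C9-N2 and N3-C4 are about equally far along at the transition state of the methoxymethyl member.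

Where on the path does this point stand? The transition state is central in both members.

And the charges on the four atoms that lose a bond, along with the evenness of the change? The two members are about the same in the mean share of their change in bond order that the two breaking bonds have made, the charge on C9, the charge on N2, the charge on N3, the charge on C4 and the synchronicity, all at the transition state.

Where does the step end? The reaction energy in electronic energy between the separate, relaxed molecules of the two sides at ωB97M-V/def2-TZVP//B3LYP-D3(BJ)/def2-SVP in the gas phase for the methyl member, -35.6 kcal/mol, and that for the methoxymethyl member, -35.4 kcal/mol, are about the same.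

Returning to the barrier, the barrier in electronic energy above the reactant at its lowest located minimum at B3LYP-D3(BJ)/def2-SVP in the gas phase for the methyl member, 9.9 kcal/mol, and that for the methoxymethyl member, 10.8 kcal/mol, are about the same.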